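Same in both reactions: the three-atom partner `[CH:3]#[N+:9][CH2-:4]`, the imine nitrogen with its methyl group, and a methylene on the imine carbon. The difluoromethyl member as drawn: `[CH:3]#[N+:9][CH2-:4].C/[N:2]=[CH:1]/CC(F)F>>C[N:2]1[CH2:4][N:9]=[CH:3][C@H:1]1CC(F)F`. C3-C1 forms and C4-N2 forms, two new bonds in one drawn step. The product is a five-membered ring with two nitrogens in it.

The cyanomethyl member swaps only the imine, to `C/[N:2]=[CH:1]/CCC#N`. So the one change is the group on that methylene: difluoromethyl in one reaction, cyanomethyl in the other. It sits on no reacting atom but on a neighbour of one; the methylene stands between it and C1, an atom that gains a bond.

Open questions for later me: does a change at that distance reach the barrier at all, and in which direction? Does it touch the new bond at C1 differently from the one at N2?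

Energies to begin with. Energies are given in electronic energy at ωB97M-V/def2-TZVP//B3LYP-D3(BJ)/def2-SVP in the gas phase, unless something else is named, and a barrier is counted from the separated molecules. From the calculation, from the difluoromethyl member to the cyanomethyl member the barrier in electronic energy above the separated molecules at ωB97M-V/def2-TZVP//B3LYP-D3(BJ)/def2-SVP in the gas phase goes up by 1.1 kcal/mol, from 5.5 kcal/mol to 6.6 kcal/mol.

Now each member's transition state. The changed group hangs on the C1 side of the imine. The bonds to ask about are C3-C1, then C4-N2. How far has each come? By bond order is meant the Wiberg bond order in the IAO basis, at B3LYP-D3(BJ)/def2-SVP. C3-C1 and C4-N2 are about equally far along at the transition state of the difluoromethyl member. For the other member, C3-C1 and C4-N2 are about equally far along at the transition state of the cyanomethyl member.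

Then the two saddle points side by side: the two members are about the same in the C3-C1 distance, the C4-N2 distance, the share of its change in bond order that C3-C1 has made and the share of its change in bond order that C4-N2 has made, all at the transition state. And their place on the path? The transition state is early in both members.

Where does the step end? Computed, the reaction energy in electronic energy between the separate, relaxed molecules of the two sides at ωB97M-V/def2-TZVP//B3LYP-D3(BJ)/def2-SVP in the gas phase for the difluoromethyl member, -66.3 kcal/mol, and that for the cyanomethyl member, -65.9 kcal/mol, are about the same.

Last check on the pair, from the same calculations: the barrier in electronic energy above the separated molecules at B3LYP-D3(BJ)/def2-SVP in the gas phase for the cyanomethyl member, 4.9 kcal/mol, is higher than that for the difluoromethyl member, 3.7 kcal/mol.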